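In `C[Se@:2](=[O:3])[CH2:5][CH2:6]c1ccccn1>>C[Se:2][OH:3].c1ccc([CH:6]=[CH2:5])nc1`, one bond has to be made, H6-O3, and two have to be broken, H6-C6 and C5-Se2. The step drawn here, read from left to right, is a selenoxide syn elimination. In the reactant, selenium Se2 carries a methyl group, the oxygen O3 and the methylene carbon C5. C5 is joined to C6. C6 bears a pyridine ring, attached at the ring carbon next to the nitrogen, and two hydrogens, one of them H6. H6 passes from C6 to O3, and the right-hand side shows two separate molecules: one holds Se2, O3 and H6, the other holds C5, C6 and the pyridine ring. C6-C5 rises to a double bond on that side, and Se2-O3 drops to a single bond. At the transition state the reacting atoms form a ring of five atoms: H6, O3, Se2, C5 and C6. The drawing leaves open how high the path climbs, where its transition state lies and how the bond changes are timed.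

For what comes, unless something else is named, an energy here is an electronic energy at B3LYP-D3(BJ)/def2-SVP in the gas phase, and a barrier is counted from the minimum at the reactant end of the path. For the bonds, bond orders are Wiberg bond orders in the IAO basis.

How far does H6 stand from O3 and from C6 near the start of the stretch in which the bonds change, and how long is C5-Se2 there? 3% into the stretch of the path in which the bonds change, the electronic energy at B3LYP-D3(BJ)/def2-SVP in the gas phase stands at 5.0 kcal/mol above the minimum at the reactant end of the path; H6-O3 is 1.85 Å long (bond order 0.08), H6-C6 is 1.12 Å long (0.83), C5-Se2 is 2.13 Å long (0.79).

Where does the transition state lie? The transition state comes at 30% of the stretch of the path in which the bonds change. And what do H6-O3, H6-C6 and C5-Se2 look like at that position? 30% into the stretch of the path in which the bonds change, the electronic energy at B3LYP-D3(BJ)/def2-SVP in the gas phase stands at 15.5 kcal/mol above the minimum at the reactant end of the path; H6-O3 is 1.26 Å long (bond order 0.43), H6-C6 is 1.36 Å long (0.45), C5-Se2 is 2.32 Å long (0.57). How high is this saddle point? The calculation gives a barrier of 15.5 kcal/mol in electronic energy above the minimum at the reactant end of the path at B3LYP-D3(BJ)/def2-SVP in the gas phase. Beside it stands a barrier of 21.7 kcal/mol in electronic energy above the minimum at the reactant end of the path at ωB97M-V/def2-TZVP//B3LYP-D3(BJ)/def2-SVP in the gas phase.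

How far have the bond changes come at the transition state? Judged by how far the bond changes have come at the transition state, 44% on average (under 40% early, over 60% late), the transition state is central; the per cent of the stretch says where it lies on the way, which is another measure. Do H6-C6 and H6-O3 change together, or one after the other? Along the path H6-C6 and H6-O3 change together. And where does C5-Se2 stand beside them at the transition state? H6-C6 is further along than C5-Se2 at the transition state, and at the transition state, C5-Se2 is less advanced than H6-O3. The path runs in one stage.

What do H6-O3, H6-C6 and C5-Se2 look like past the transition state? 52% into the stretch of the path in which the bonds change, the electronic energy at B3LYP-D3(BJ)/def2-SVP in the gas phase stands at 5.9 kcal/mol above the minimum at the reactant end of the path; H6-O3 is 1.00 Å long (bond order 0.76), H6-C6 is 1.82 Å long (0.10), C5-Se2 is 2.49 Å long (0.28). The point at 52% of that stretch is not the path's end: its energy stands 12.5 kcal/mol above the minimum at the product end of the path. The calculation finds a reaction energy of -6.6 kcal/mol in electronic energy between the minima at the two ends of the path at B3LYP-D3(BJ)/def2-SVP in the gas phase.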